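In `COC(=O)c1ccc(/[C:1]([CH:8]=[CH2:3])=[CH:5]/[CH:4]=[C:7]=O)cc1>>COC(=O)c1ccc([C:1]2=[CH:8][CH2:3][C:7](=O)[CH:4]=[CH:5]2)cc1`, which bonds have to be made and which broken, and what sits at the atoms involved?

Start with C7-C3: that is the bond to be made, and it joins the ketene carbon C7 to C3, the methylene end of the vinyl group. The step drawn here, read from left to right, is a six-electron ring closure of a dienylketene to a cyclohexa-2,4-dienone.

On the left stands an open chain of six carbons with three carbon-carbon double bonds in it, C8-C3, C5-C1 and C7-C4, and the oxygen on C7 completes the ketene. As drawn, the double bond C5-C1 has the vinyl group and the C4 arm cis to each other. On the right stands a single molecule with a new ring, and that ring holds six carbons.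

Nothing in the drawing has to break outright; the remaining changes are changes of bond order between atoms that are already joined. C7-C4 drops to a single bond. C5-C1 drops to a single bond, and C8-C3 drops to a single bond as well. C4-C5 rises to a double bond, and C1-C8 rises to a double bond.

At the reacting atoms, C7 is the ring's carbonyl carbon on the right, and C3 is a ring methylene lying between C8 and C7. C1 bears a benzene ring, and that benzene ring carries a methyl ester group para to C1.

A single level serves throughout, B3LYP-D3(BJ)/def2-SVP in the gas phase, for geometries and harmonic frequencies too; both reaction energies are taken between the minima at the two ends of the path, the reactant side's energy being taken off the product side's; in this class one molecule becomes another; free energies are for ideal gases at 298.15 K, each species at 1 atm. A correction of +2.9 kcal/mol leads from this step's reaction energy of -28.0 kcal/mol in electronic energy to -25.1 kcal/mol in free energy. The number of molecules stays the same, so translation and nearly all rotation carry over: the entropy term alone comes to +1.7 kcal/mol; zero-point energy and thermal enthalpy make up the other +1.2 kcal/mol of the correction. Class aside, over 550 computed steps in which one molecule becomes another, none larger than 23 non-hydrogen atoms, +0.7 kcal/mol is the median correction, and from -1.8 kcal/mol to +3.6 kcal/mol lie four in five; a step of an unknown class can go by this: add 0.7 kcal/mol to its electronic reaction energy, give or take 2.9 kcal/mol. In this one class 67 steps are counted: median correction +2.8 kcal/mol, four fifths of them between +2.4 kcal/mol and +3.3 kcal/mol; this step's own correction lies inside that range. To estimate the reaction energy in free energy of a further step of this class, add 2.8 kcal/mol to its electronic reaction energy and allow 0.5 kcal/mol, that range's farthest reach from its median; the two margins come from how far the corrections scatter; the error of the level itself is in neither. On this step the coarser rule gives -27.3 kcal/mol against -25.1 kcal/mol computed: 2.2 kcal/mol apart, inside the coarser rule's margin of 2.9 kcal/mol. By the class's rule the estimate is -28.0 kcal/mol plus 2.8 kcal/mol, or -25.2 kcal/mol: a gap of 0.1 kcal/mol to the computed -25.1 kcal/mol, inside that rule's margin of 0.5 kcal/mol; on this step the class's rule is the closer of the two.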